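The reactant is `C=C(/[CH:9]=[CH:5]\[CH:7]=[CH:1]/[CH3:6])[Si](C)(C)C`. C6 is a methyl group on C1, and C9 at the far end of the chain carries the alkene carbon that bears the trimethylsilyl group. The silyl group therefore sits next to C9 and on neither reacting carbon. H6 moves from C6 to C9, giving `[CH2:6]=[CH:1]/[CH:7]=[CH:5]\[CH2:9]C(=C)[Si](C)(C)C`. H6-C6 breaks and H6-C9 forms. C6-C1 and C7-C5 each rise to a double bond, while C1-C7 and C5-C9 each drop to a single bond.

From the structures one would call this a thermal hydrogen shift along a cis diene unit. The forecaster reasoned that H6 could reach C9 once the central single bond had turned. It expected that rotation to cost some energy on top, counted from the lowest conformer. The forecaster reasoned that conjugation across the triene would stabilise the reactant. That should put the barrier a little above that of a plain diene. The forecaster judged that the silyl group should matter only marginally. For the reaction energy, the forecaster argued that the product would lose one unit of conjugation and, mistakenly, one alkyl substituent on a double bond (the C6 methyl goes, but the new C9 methylene is an alkyl substituent on both the diene and the vinylsilane). It expected relief in the cis,cis reactant and a relaxed product diene to repay part of that loss. The step should then be mildly uphill.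

What follows is electronic energy at ωB97M-V/def2-TZVP on geometries from B3LYP-D3(BJ)/def2-SVP in the gas phase wherever nothing else is named, with each barrier counted from the reactant at its lowest located minimum. The calculation finds a barrier of 40.6 kcal/mol in electronic energy above the reactant at its lowest located minimum at ωB97M-V/def2-TZVP//B3LYP-D3(BJ)/def2-SVP in the gas phase. The blind forecast of 35.0 kcal/mol for the barrier in electronic energy above the reactant at its lowest located minimum at ωB97M-V/def2-TZVP//B3LYP-D3(BJ)/def2-SVP in the gas phase came out 5.6 kcal/mol too low.

Zero-point energy comes in next, and the climb stands at a barrier of 37.7 kcal/mol in electronic energy with zero-point energy above the reactant at its lowest located minimum at ωB97M-V/def2-TZVP//B3LYP-D3(BJ)/def2-SVP in the gas phase. The enthalpy of activation is the enthalpy of the saddle point minus that of the reactant: the electronic difference plus the zero-point and thermal energy terms, with entropy left out. For enthalpy, the saddle point sits at a barrier of 36.8 kcal/mol in enthalpy above the reactant at its lowest located minimum at ωB97M-V/def2-TZVP//B3LYP-D3(BJ)/def2-SVP in the gas phase. Harmonic free energy brings a barrier of 39.3 kcal/mol in free energy (harmonic, 1 atm) above the reactant at its lowest located minimum at ωB97M-V/def2-TZVP//B3LYP-D3(BJ)/def2-SVP in the gas phase. Treating the low modes after Grimme brings a barrier of 38.9 kcal/mol in free energy (low modes after Grimme, 1 atm) above the reactant at its lowest located minimum at ωB97M-V/def2-TZVP//B3LYP-D3(BJ)/def2-SVP in the gas phase. Then the standard state changes, and the same treatment yields a barrier of 38.9 kcal/mol in free energy (low modes after Grimme, 1 M) above the reactant at its lowest located minimum at ωB97M-V/def2-TZVP//B3LYP-D3(BJ)/def2-SVP in the gas phase.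

Back to electronic energy for the starting point: the reactant end of the path is a second zero, and from there the saddle point stands at a barrier of 38.2 kcal/mol in electronic energy above the minimum at the reactant end of the path at ωB97M-V/def2-TZVP//B3LYP-D3(BJ)/def2-SVP in the gas phase.

The energy balance of the step remains, and the calculation arrives at a reaction energy in electronic energy between the separate, relaxed molecules of the two sides at ωB97M-V/def2-TZVP//B3LYP-D3(BJ)/def2-SVP in the gas phase that comes to 2.3 kcal/mol. The blind forecast of 3.0 kcal/mol for the reaction energy in electronic energy between the separate, relaxed molecules of the two sides at ωB97M-V/def2-TZVP//B3LYP-D3(BJ)/def2-SVP in the gas phase came out 0.7 kcal/mol too high, which counts as a hit.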